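Which bonds have to be made and broken in `CC(=O)N(C)[C:3](=[CH2:2])[N-:4][N+:6]#[C:8]c1ccccc1>>CC(=O)N(C)[C:3]1=[N:4][N:6]=[C:8](c2ccccc2)[CH2:2]1`? C8-C2 forms, and it is the one new bond. As drawn, nothing breaks outright. C3-C2 drops to a single bond. N4-C3 rises to a double bond. C8-N6 is drawn triple on the left and double on the right. The formal charges on N4 and N6 are gone on the right. The phenyl group stays on C8 and the amide nitrogen on C3. The product holds a five-membered ring.

As drawn, from left to right, this step is a 1,5-electrocyclisation of an N-vinyl nitrile imine.

A careful reader now has three things to ask. What exactly is meant by the barrier of this one saddle point: which energy, counted from where? What becomes of that figure at other levels? And where does the step end? A bare figure for this saddle point leaves all of that open.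

The convention has to be fixed before any figure can be trusted. What follows is electronic energy at ωB97M-V/def2-TZVP on geometries from B3LYP-D3(BJ)/def2-SVP in the gas phase wherever nothing else is named, with each barrier counted from the reactant at its lowest located minimum.

With that settled, how high is the saddle point? For this step the calculation finds a barrier of 13.6 kcal/mol in electronic energy above the reactant at its lowest located minimum at ωB97M-V/def2-TZVP//B3LYP-D3(BJ)/def2-SVP in the gas phase.

A sceptic asks next whether that figure stays put when the method of the energy changes. Keeping the structures of the saddle point and of the minima on both sides as B3LYP-D3(BJ)/def2-SVP gave them, the barrier in electronic energy above the reactant at its lowest located minimum in the gas phase is 16.9 kcal/mol at B3LYP-D3(BJ)/def2-SVP, 15.5 kcal/mol at B3LYP-D3(BJ)/def2-TZVP, 17.6 kcal/mol at M06-2X/def2-TZVP, 14.9 kcal/mol at ωB97X-D/6-311+G(d,p) and 13.6 kcal/mol at ωB97M-V/def2-TZVP.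

How far does each of these sit from the level that made the geometries? That has to be checked one comparison at a time. Taking the first shift, going from B3LYP-D3(BJ)/def2-SVP to B3LYP-D3(BJ)/def2-TZVP//B3LYP-D3(BJ)/def2-SVP, in electronic energy in the gas phase, lowers the barrier, counted from the reactant at its lowest located minimum, by 1.4 kcal/mol. Next, going from B3LYP-D3(BJ)/def2-SVP to M06-2X/def2-TZVP//B3LYP-D3(BJ)/def2-SVP, in electronic energy in the gas phase, moves the barrier, counted from the reactant at its lowest located minimum, by 0.7 kcal/mol, which counts as about the same. And for the third, going from B3LYP-D3(BJ)/def2-SVP to ωB97X-D/6-311+G(d,p)//B3LYP-D3(BJ)/def2-SVP, in electronic energy in the gas phase, lowers the barrier, counted from the reactant at its lowest located minimum, by 2.0 kcal/mol.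

That leaves the last question, the one about where the path ends.

The step shows a -42.2 kcal/mol reaction energy in electronic energy between the minima at the two ends of the path at B3LYP-D3(BJ)/def2-SVP in the gas phase.

It also shows a -51.5 kcal/mol reaction energy in electronic energy between the minima at the two ends of the path at ωB97M-V/def2-TZVP//B3LYP-D3(BJ)/def2-SVP in the gas phase.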